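The question is which bonds change in the step `C1CN(S(=O)(=O)c2c3ncccc3ccc2)[C@@H](C1)C(N(C[CH:2]=[CH2:6])c1[c:7]c(ccc1C)C(C)(C)C)=O>>c1cc(C(C)(C)C)[c:7]2c(c1C)N(C([C@@H]1CCCN1S(=O)(=O)c1c3ncccc3ccc1)=O)C[C@H:2]2[CH2:6]`, how long they are at the transition state, how high the barrier is and where the step ends.

In the reactant, the radical centre C7 is a carbon of the benzene ring. One ring neighbour of C7 bears a tert-butyl group, and the other bears the nitrogen atom. The next ring carbon beyond that nitrogen-bearing carbon carries a methyl group. The nitrogen also holds the allyl group and a carbonyl group, and that carbonyl group is attached to a pyrrolidine ring with a quinoline sulfonyl group on its nitrogen. In the allyl group, C2 is the inner alkene carbon and C6 the terminal one. The drawing shows a five-membered ring closure by an aryl radical on an allyl group.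

The new bond C2-C7 forms between the radical centre and the inner alkene carbon. C6-C2 becomes single. In the product, C6 is a methylene end bearing the radical, attached to the new ring at C2.

How close do C7 and C2 come at the saddle point, with the tert-butyl group beside C7, and how much has the alkene bond stretched there? The calculation returns C2-C7 of length 2.27 Å at the saddle and a C6-C2 distance of 1.35 Å in the transition structure. For comparison, the drawn double bond has C6-C2 at 1.32 Å in the path's first minimum, and the drawn single bond has C6-C2 at 1.48 Å in the path's last minimum, beside C2-C7 of length 1.54 Å at the path's product end.

What is the barrier? For the energies, values are gas-phase electronic energy, measured from the minimum on the reactant side. The source of both energies and geometries is OrbMol v2, which is a neural network potential. This step has a 6.4 kcal/mol barrier. The ring closure comes with a -25.5 kcal/mol reaction energy, from start to end of the path. The path was followed from one initial conformer. The potential approximates ωB97M-V/def2-TZVPD.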